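The bonds to be made and broken carry their atom labels in this reaction: `[H]/N=[CH:9]/C=C.[H]/N=[CH:3]\[O:4]C>>C[OH:4].[H]/N=[CH:3]\[C:9](C=C)=N/[H]`. In this step, as in every member of its class, a carbon-carbon bond forms, a hydrogen-oxygen bond forms, a carbon-hydrogen bond breaks and a carbon-oxygen bond breaks; the members are steps that start from two molecules, all from a public data set and recomputed here. The class takes in which changing bonds share an atom and leaves out all else in a structure; in size the members go up to 10 non-hydrogen atoms.

One molecule, `[H]/N=[CH:9]/C=C`, is an imine with a vinyl group on its imine carbon, C9. C9 has a double bond to a nitrogen that carries one hydrogen, a single bond to the vinyl group, and a single bond to H9, its only hydrogen. The other molecule, `[H]/N=[CH:3]\[O:4]C`, is methyl formimidate. Its C3 likewise has a double bond to a nitrogen that carries one hydrogen, and it bears one hydrogen of its own and O4. O4 has two single bonds, one to C3 and one to the methyl group. At C9, C9-H9 breaks and C3-C9 forms. At O4, C3-O4 breaks and O4-H9 forms. At the saddle point the four atoms C3, O4, H9 and C9 form a ring of four. The products are methanol, `C[OH:4]`, with its new O4-H9 bond, and the diimine `[H]/N=[CH:3]\[C:9](C=C)=N/[H]`, with its new C3-C9 bond. C9 now bears C3 where it bore H9, and it has no hydrogen; C3 bears C9 where it bore O4.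

Measured from the separated molecules, the two barriers share one level, B3LYP-D3(BJ)/def2-SVP, which also gave geometries and harmonic frequencies; each gas counts as ideal, 1 atm, 298.15 K; in this class two molecules meet at the saddle point. The Gibbs free energy of activation is the electronic barrier plus the changes in zero-point energy and thermal enthalpy, plus the entropy term, which is minus the temperature times the change in entropy. This step has an electronic barrier of 77.8 kcal/mol; in free energy it stands at 84.4 kcal/mol: a correction of +6.6 kcal/mol. By itself the entropy term is +10.6 kcal/mol: two molecules that moved freely are one unit at the saddle point, and that motion is now vibration. 71 of this class's steps give a median correction of +8.2 kcal/mol; their middle four fifths span +6.4 kcal/mol to +9.4 kcal/mol; the step told here lies inside that range. On a further step of the class add 8.2 kcal/mol to the electronic barrier and keep a margin of 1.8 kcal/mol: that held in at least four of five counted steps. Checked on this step itself: 86.0 kcal/mol from the rule, 84.4 kcal/mol from the calculation, a distance of 1.6 kcal/mol, inside the margin. On the same geometries the more reliable ωB97M-V/def2-TZVP gives this step an electronic barrier of 85.0 kcal/mol.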